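Which bonds have to be made and broken in `CC(C)C[C:6]1=[CH:3][CH2:2][C:5](=[O:8])[C@@H:9]1C>>CC(C)C/[C:6]([CH:3]=[CH2:2])=[CH:9]\C.[C-:5]#[O+:8]`?

As drawn, from left to right, this step is a cheletropic loss of carbon monoxide from a cyclic ketone to a diene.

C2-C5 and C9-C5 break, and both belong to C5, the carbonyl carbon. The drawing makes no new bond between atoms that were apart.

What stands on each side? On the left is `CC(C)C[C:6]1=[CH:3][CH2:2][C:5](=[O:8])[C@@H:9]1C`, a ketone with a ring of five atoms. In it, C5 bears O8 by a double bond, C2 is a methylene carbon, C3 carries one hydrogen and is double-bonded to C6, and C9 closes the ring between C5 and C6. On the right are two molecules: the open-chain diene `C=C/C(=C/C)CC(C)C` and carbon monoxide `[C-:5]#[O+:8]`, in which C5 carries a formal negative charge and O8 a formal positive one.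

How do the other bonds change as drawn? C2-C3 rises to a double bond. C6-C9 rises to a double bond. C3-C6 drops to a single bond. C5-O8 rises to a triple bond.

What sits at the reacting atoms? C6 bears the isobutyl group. C9 bears a methyl group and one hydrogen, and the ketone has it drawn as a stereocentre.

Electronic energies in the gas phase are used throughout; both levels are run on one set of geometries, from B3LYP-D3(BJ)/def2-SVP; reaction energies are differences between the separate, relaxed molecules of the two sides. At M06-2X/def2-TZVP this step's reaction energy is 23.9 kcal/mol; at ωB97M-V/def2-TZVP it is 25.7 kcal/mol; the shift is +1.8 kcal/mol. Over 454 counted steps of this class, the same change of level shifts the reaction energy by +1.8 kcal/mol in the median, by +1.0 kcal/mol to +2.6 kcal/mol in eight of ten; this step is among those counted and lies inside that span. As to a further step of the class, the class's rule gives its reaction energy at ωB97M-V/def2-TZVP as the one at M06-2X/def2-TZVP plus 1.8 kcal/mol, allowing 0.8 kcal/mol, as far as that span reaches from the median; it is the shift's spread that the margin measures: how near either level comes to the true value is another matter. Worked on this step, 23.9 kcal/mol plus 1.8 kcal/mol makes 25.7 kcal/mol: the value at ωB97M-V/def2-TZVP, to the tenth.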